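Let me look at what is drawn. `Br[c:7]1[cH:2][cH:3]o[cH:9]1` is a five-membered ring with one oxygen and one bromine. The oxygen is bonded to C3 and C9. The bromine sits on C7, the neighbour of C9, while C3 and C2 each carry a hydrogen. `O=[N+]([O-])/[CH:8]=[CH:6]/C1CC1` has one carbon-carbon double bond, C8-C6. The nitro group stands on C8 and the cyclopropyl group on C6.

I write out the whole step: `Br[c:7]1[cH:2][cH:3]o[cH:9]1.O=[N+]([O-])/[CH:8]=[CH:6]/C1CC1>>O=[N+]([O-])[C@@H:8]1[C@@H:3]2O[C@@H:9]([C:7](Br)=[CH:2]2)[C@H:6]1C1CC1`

As drawn, from left to right, this step is a Diels-Alder reaction.

I read the bonds off the two sides. C3-C8 forms and C9-C6 forms. C8-C6 drops to a single bond. C3-C2 and C7-C9 each drop to a single bond, and C2-C7 rises to a double bond. The bromine stays on C7, and in the product the oxygen bridges C3 and C9.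

The saddle point is exo, and there the reacting atoms form a ring of six atoms. It was optimised at B3LYP-D3(BJ)/def2-SVP, and so were the minima on both sides. Every other level here is a single point on those geometries. How far does each of those levels shift the barrier? How high is the barrier at each? And what reaction energy does each level assign to the step?

The setting, unless another is named: electronic energy, B3LYP-D3(BJ)/def2-SVP, the gas phase, with a barrier measured from the separated molecules.

I start with the shifts, one level at a time. From B3LYP-D3(BJ)/def2-SVP to B3LYP/6-31G(d)//B3LYP-D3(BJ)/def2-SVP the barrier, counted from the separated molecules, rises by 10.6 kcal/mol; both barriers are in electronic energy in the gas phase.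

The dispersion term comes next, on its own: at B3LYP-D3(BJ)/def2-SVP, in electronic energy, the D3(BJ) dispersion term lowers the barrier, counted from the separated molecules, by 11.0 kcal/mol.

Now the two remaining levels. From B3LYP-D3(BJ)/def2-SVP to ωB97M-V/def2-TZVP//B3LYP-D3(BJ)/def2-SVP the barrier, counted from the separated molecules, rises by 3.3 kcal/mol; both barriers are in electronic energy in the gas phase. From B3LYP-D3(BJ)/def2-SVP to ωB97X-D/def2-TZVP//B3LYP-D3(BJ)/def2-SVP the barrier, counted from the separated molecules, rises by 5.9 kcal/mol; both barriers are in electronic energy in the gas phase.

With the shifts settled, I turn to the barriers themselves, in the same order, beginning with the geometry's own level. For this saddle point the calculation finds a 15.9 kcal/mol barrier in electronic energy above the separated molecules at B3LYP-D3(BJ)/def2-SVP in the gas phase. Next stands a 26.5 kcal/mol barrier in electronic energy above the separated molecules at B3LYP/6-31G(d)//B3LYP-D3(BJ)/def2-SVP in the gas phase. Then comes a 26.9 kcal/mol barrier in electronic energy above the separated molecules at B3LYP/def2-SVP//B3LYP-D3(BJ)/def2-SVP in the gas phase. The climb to the same saddle point comes out as a 19.2 kcal/mol barrier in electronic energy above the separated molecules at ωB97M-V/def2-TZVP//B3LYP-D3(BJ)/def2-SVP in the gas phase. It also carries a 21.8 kcal/mol barrier in electronic energy above the separated molecules at ωB97X-D/def2-TZVP//B3LYP-D3(BJ)/def2-SVP in the gas phase.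

Now the two ends of the path. The step as a whole carries a reaction energy of -11.2 kcal/mol in electronic energy between the separate, relaxed molecules of the two sides at B3LYP-D3(BJ)/def2-SVP in the gas phase. Next come a reaction energy of -1.9 kcal/mol in electronic energy between the separate, relaxed molecules of the two sides at B3LYP/6-31G(d)//B3LYP-D3(BJ)/def2-SVP in the gas phase and a reaction energy of -0.9 kcal/mol in electronic energy between the separate, relaxed molecules of the two sides at B3LYP/def2-SVP//B3LYP-D3(BJ)/def2-SVP in the gas phase. For the remaining two levels I have a reaction energy of -15.8 kcal/mol in electronic energy between the separate, relaxed molecules of the two sides at ωB97M-V/def2-TZVP//B3LYP-D3(BJ)/def2-SVP in the gas phase and a reaction energy of -12.5 kcal/mol in electronic energy between the separate, relaxed molecules of the two sides at ωB97X-D/def2-TZVP//B3LYP-D3(BJ)/def2-SVP in the gas phase.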